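`C1CC1[N+:4](=[CH2:7])[O-:6].O=C1OC[CH:8]=[CH:2]1`

Look at the ring in which the bonds change: at the saddle point the reacting atoms C7, N4, O6, C2 and C8 form a ring of five, in the endo arrangement. You can read the whole step from `C1CC1[N+:4](=[CH2:7])[O-:6].O=C1OC[CH:8]=[CH:2]1>>O=C1OC[C@H:8]2[CH2:7][N:4](C3CC3)[O:6][C@@H:2]12`. One partner is `C1CC1[N+:4](=[CH2:7])[O-:6]`, where N4 carries a cyclopropyl group, a double bond to the methylene carbon C7 and a positive formal charge, and O6 carries the negative one. The other partner is `O=C1OC[CH:8]=[CH:2]1`, a five-membered lactone in which C2 stands next to the carbonyl carbon and C8 next to the ring methylene group.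

What has to happen? C7-C8 forms and O6-C2 forms. C7-N4 drops to a single bond, and C8-C2 drops to a single bond. The result is `O=C1OC[C@H:8]2[CH2:7][N:4](C3CC3)[O:6][C@@H:2]12`, two fused rings that share C8 and C2.

How high is the saddle point above the two partners? And how does that number depend on the level at which you ask? A convention is needed before any energy: energies are given in electronic energy at B3LYP-D3(BJ)/def2-SVP in the gas phase, unless something else is named, and a barrier is counted from the separated molecules. All geometries come from that level, the saddle point and the minima on both sides alike, and every other level is a single point on them. The geometry's own level gives a 5.5 kcal/mol barrier in electronic energy above the separated molecules at B3LYP-D3(BJ)/def2-SVP in the gas phase, along with a reaction energy in electronic energy between the separate, relaxed molecules of the two sides at B3LYP-D3(BJ)/def2-SVP in the gas phase that comes to -26.2 kcal/mol.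

Now keep the name in front and change the basis set. You obtain an 11.5 kcal/mol barrier in electronic energy above the separated molecules at B3LYP-D3(BJ)/def2-TZVP//B3LYP-D3(BJ)/def2-SVP in the gas phase. As a shift, going from B3LYP-D3(BJ)/def2-SVP to B3LYP-D3(BJ)/def2-TZVP//B3LYP-D3(BJ)/def2-SVP, in electronic energy in the gas phase, raises the barrier, counted from the separated molecules, by 6.0 kcal/mol.

What does the next name give? The single points yield a 10.9 kcal/mol barrier in electronic energy above the separated molecules at M06-2X/6-311+G(d,p)//B3LYP-D3(BJ)/def2-SVP in the gas phase, and going from B3LYP-D3(BJ)/def2-SVP to M06-2X/6-311+G(d,p)//B3LYP-D3(BJ)/def2-SVP, in electronic energy in the gas phase, raises the barrier, counted from the separated molecules, by 5.4 kcal/mol.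

Then comes an 11.2 kcal/mol barrier in electronic energy above the separated molecules at ωB97X-D/6-311+G(d,p)//B3LYP-D3(BJ)/def2-SVP in the gas phase. Here going from B3LYP-D3(BJ)/def2-SVP to ωB97X-D/6-311+G(d,p)//B3LYP-D3(BJ)/def2-SVP, in electronic energy in the gas phase, raises the barrier, counted from the separated molecules, by 5.7 kcal/mol.

One level remains on your list, and it returns a 12.7 kcal/mol barrier in electronic energy above the separated molecules at ωB97M-V/def2-TZVP//B3LYP-D3(BJ)/def2-SVP in the gas phase. Against the geometry's own level, going from B3LYP-D3(BJ)/def2-SVP to ωB97M-V/def2-TZVP//B3LYP-D3(BJ)/def2-SVP, in electronic energy in the gas phase, raises the barrier, counted from the separated molecules, by 7.1 kcal/mol.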